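`Cl[C:8]1=[CH:4]C[CH:7]=[CH:2]1.C/[N:3]=[CH:9]/C1CC1`

Chlorine sits on C8 of the diene `Cl[C:8]1=[CH:4]C[CH:7]=[CH:2]1`, and that carbon is bonded to C4, one of the two ring ends that will react. The other end, C7, carries one hydrogen, as C4 does, and a methylene carbon links the two ends. On the imine `C/[N:3]=[CH:9]/C1CC1` a methyl group sits on N3, while C9 carries a hydrogen and the group that varies, here cyclopropyl. The chlorine and the methyl group stay in place in all four members. The group on C9 is the one thing that changes.

What has to happen to these atoms? The whole change is drawn for the cyclopropyl member as `Cl[C:8]1=[CH:4]C[CH:7]=[CH:2]1.C/[N:3]=[CH:9]/C1CC1>>C[N:3]1[C@@H:7]2C[C@@H:4]([C:8](Cl)=[CH:2]2)[C@H:9]1C1CC1`. Two bonds form: C4-C9 and C7-N3. The six atoms C4, C8, C2, C7, N3 and C9 make up the ring at the transition state in every member. C9-N3 drops to a single bond. C4-C8 drops to a single bond, as does C2-C7, and C8-C2 rises to a double bond. In the product N3 is bonded to C7, to C9 and to its methyl group, and C9 is bonded to C4. The chlorine is still on C8, which now belongs to the double bond C8-C2.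

Where does the variation sit relative to all this? In every member the varied group is bonded directly to C9, one of the two atoms of the carbon-nitrogen double bond and the carbon that meets C4. As drawn, the members fall into two pairs. In one pair a ring is bonded to C9. Cyclopropyl is a three-membered ring of saturated carbons. The 3-furyl group in `C/[N:3]=[CH:9]/c1ccoc1` is a five-membered ring with one oxygen, joined through a ring carbon that has no bond to that oxygen, and this ring carbon is itself part of a carbon-carbon double bond. In the other pair an open chain is bonded to C9 through a methylene carbon: ethyl in `CC/[CH:9]=[N:3]/C` and propyl in `CCC/[CH:9]=[N:3]/C`. These two chains differ by one methylene carbon.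

What would one expect from these drawings alone? The forecaster reasoned that the 3-furyl ring would extend the pi system of the imine and would lower its unoccupied orbital. The forecaster expected that this member would have the lowest barrier. The forecaster thought that cyclopropyl would be the next best, because its bent bonds could conjugate with the adjacent double bond. The forecaster reasoned that the same group could stabilise a partial charge at C9. The forecaster judged that ethyl and propyl would be electronically alike and would offer no conjugation, so that both should sit highest. The forecaster argued that the propyl chain could make a little more attractive contact with the diene than the ethyl chain, and that the propyl barrier should lie marginally below the ethyl barrier.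

How high are the four barriers, then? Energies are given in electronic energy at ωB97M-V/def2-TZVP//B3LYP-D3(BJ)/def2-SVP in the gas phase and a barrier is counted from the separated molecules, unless something else is named. The blind forecast that the barriers would rise in the order the 3-furyl member, the cyclopropyl member, the propyl member and the ethyl member stays open: the calculation does not settle it: in rising order of the barrier in electronic energy above the separated molecules at ωB97M-V/def2-TZVP//B3LYP-D3(BJ)/def2-SVP in the gas phase: the propyl member, 26.1 kcal/mol, and the ethyl member, 26.6 kcal/mol, and the 3-furyl member, 27.0 kcal/mol, and the cyclopropyl member, 27.1 kcal/mol, about the same. The four members span a range of 1.0 kcal/mol between the lowest and the highest value of the barrier in electronic energy above the separated molecules at ωB97M-V/def2-TZVP//B3LYP-D3(BJ)/def2-SVP in the gas phase in the series.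

Does the energy of the overall reaction differ from member to member? The propyl imine and the diene give their product with a reaction energy for the propyl member of -17.3 kcal/mol in electronic energy between the separate, relaxed molecules of the two sides at ωB97M-V/def2-TZVP//B3LYP-D3(BJ)/def2-SVP in the gas phase. Next comes a reaction energy for the ethyl member of -16.8 kcal/mol in electronic energy between the separate, relaxed molecules of the two sides at ωB97M-V/def2-TZVP//B3LYP-D3(BJ)/def2-SVP in the gas phase. The ring-bearing imines stand beside these, the calculation assigning a reaction energy for the cyclopropyl member of -16.2 kcal/mol in electronic energy between the separate, relaxed molecules of the two sides at ωB97M-V/def2-TZVP//B3LYP-D3(BJ)/def2-SVP in the gas phase. The remaining partner has a reaction energy for the 3-furyl member of -15.4 kcal/mol in electronic energy between the separate, relaxed molecules of the two sides at ωB97M-V/def2-TZVP//B3LYP-D3(BJ)/def2-SVP in the gas phase.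

The next question concerns the structure at the saddle point, where the two new bonds are still incomplete. The bond orders are of Wiberg's kind, in the IAO basis, at B3LYP-D3(BJ)/def2-SVP. Start with the carbon-carbon bond, C4-C9. In rising order of the length of C4-C9 at the transition state: the ethyl member, 2.11 Å, and the propyl member, 2.11 Å, and the cyclopropyl member, 2.13 Å, about the same; the 3-furyl member, 2.70 Å. Then comes the carbon-nitrogen bond, C7-N3. In rising order of the length of C7-N3 at the transition state: the 3-furyl member, 1.73 Å; the cyclopropyl member, 2.06 Å; the ethyl member, 2.10 Å, and the propyl member, 2.10 Å, about the same.

Bond orders give a second view of this pair of bonds. In rising order of the share of its change in bond order that C4-C9 has made at the transition state: the 3-furyl member, 23%; the cyclopropyl member, 46%, and the ethyl member, 47%, and the propyl member, 47%, about the same. In rising order of the share of its change in bond order that C7-N3 has made at the transition state: the ethyl member, 42%, and the propyl member, 42%, and the cyclopropyl member, 45%, about the same; the 3-furyl member, 68%.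

How do the two new bonds stand against each other within one member? Two members can be answered directly. C7-N3 is further along than C4-C9 at the transition state of the 3-furyl member. C4-C9 and C7-N3 are about equally far along at the transition state of the cyclopropyl member.

One question remains: where on the path between reactants and product do these saddle points lie? The transition state is central in all four members.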